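Notes to self on this step: `COC(=O)[C:1](C(C)=O)=[N+:9]=[N-:5].C/[CH:6]=[CH:7]\C=O>>COC(=O)[C@:1]1(C(C)=O)[N:9]=[N:5][C@H:7](C=O)[C@@H:6]1C`.

The forecaster reasoned that the ester and acetyl groups on C1 would pull electron density out of the dipole. It concluded that the dipole would be a poor nucleophile. The aldehyde on C7 should make the alkene electron poor as well, which in fact strengthens its interaction with the dipole's HOMO, but the forecaster mistakenly took the main orbital interaction to be weakened from both sides. The forecaster expected a raised barrier on that account. Conjugation of the two groups with C1 should be partly lost as that carbon pyramidalizes, and the forecaster reasoned that this would add to the barrier.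

For the forming bonds, the forecaster judged C6 to be the electrophilic site of the enal. It expected the carbon end of the dipole to have the shorter forming distance at the transition state. N5-C7 should stay the longer contact, since C7 was thought to bond to N5 only as the ring closes. The forecaster reasoned that a strongly exothermic step would keep the transition state from being late. Combined with the barrier it had in mind, that should place the transition state at the centre of the path.

Now the drawing itself. C1 bears the ester and acetyl groups, and N9 links C1 to N5. C6 bears the methyl group and C7 bears the formyl group. C1-C6 and N5-C7 are the two bonds that form, while C1-N9 and C6-C7 each drop to a single bond. The product ring holds five atoms: C1, N9, N5, C7 and C6.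

The step drawn here, read from left to right, is a 1,3-dipolar cycloaddition of a diazo compound to an alkene.

Partner A is `COC(=O)[C:1](=[N+:9]=[N-:5])C(C)=O`, which bears C1, N5 and N9, and partner B is `C/[CH:6]=[CH:7]\C=O`, which bears C6 and C7.

Geometry of the saddle point comes next, one forming bond at a time. The optimised structure has a C1-C6 distance of 2.09 Å at the transition state. The forecast of 2.25 Å for C1-C6 came out 0.16 Å too long. The finished ring carries a C1-C6 distance of 1.55 Å at the product end of the path.

On to the carbon-nitrogen contact. The calculation has an N5-C7 distance of 2.12 Å at the transition state. The forecast of 2.55 Å for N5-C7 came out 0.43 Å too long. The finished ring carries an N5-C7 distance of 1.48 Å at the product end of the path.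

How far have the bonds come? The bond orders are of Wiberg's kind, in the IAO basis and the charges are IAO charges, at B3LYP-D3(BJ)/def2-SVP. The two new bonds show C1-C6 with a bond order of 0.46 at the transition state and N5-C7 with a bond order of 0.39. The bonds of the starting molecules stand at C1-N9 with a bond order of 1.12, C6-C7 with a bond order of 1.33 and N9-N5 with a bond order of 2.29. C1-C6 has covered 48% of the way to its product bond order, and N5-C7 has covered 40% of the way to its product bond order. The two forming bonds have made 44% of their change in bond order on average, and the structure has a synchronicity of 0.91 at the transition state.

Next, the look of the saddle point. The blind forecast that the transition state would be central holds: this is a central transition state. The path has a single stage.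

Energies last. The setting, unless another is named: electronic energy, ωB97M-V/def2-TZVP//B3LYP-D3(BJ)/def2-SVP, the gas phase, with a barrier measured from the separated molecules. For the frontier orbitals, the gap from the HOMO of partner B to the LUMO of partner A at B3LYP-D3(BJ)/def2-SVP, 4.6 eV, is smaller than the gap from the HOMO of partner A to the LUMO of partner B at B3LYP-D3(BJ)/def2-SVP, 5.3 eV. Then the cost of bending the two molecules: the electronic distortion energy of partner A at B3LYP-D3(BJ)/def2-SVP in the gas phase, 29.6 kcal/mol, is larger than that of partner B, 13.1 kcal/mol. Against that stands an electronic interaction energy of -26.8 kcal/mol between the two distorted partners at the transition state at B3LYP-D3(BJ)/def2-SVP in the gas phase. The 29.6 kcal/mol of electronic energy to distort partner A, the 13.1 kcal/mol of electronic energy to distort partner B and the electronic interaction energy of -26.8 kcal/mol between them add up to the barrier of 15.9 kcal/mol in electronic energy above the separated molecules at B3LYP-D3(BJ)/def2-SVP in the gas phase.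

For the step as a whole, the calculation has a reaction energy that comes to -21.3 kcal/mol in electronic energy between the separate, relaxed molecules of the two sides at ωB97M-V/def2-TZVP//B3LYP-D3(BJ)/def2-SVP in the gas phase. The climb itself comes out as a barrier of 20.0 kcal/mol in electronic energy above the separated molecules at ωB97M-V/def2-TZVP//B3LYP-D3(BJ)/def2-SVP in the gas phase. The blind forecast of 24.0 kcal/mol for the barrier in electronic energy above the separated molecules at ωB97M-V/def2-TZVP//B3LYP-D3(BJ)/def2-SVP in the gas phase came out 4.0 kcal/mol too high.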